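Start with the groups, and keep the drawn step in front of you: `C[C@:2]1(c2cc(F)cc(F)c2)[CH:6]=[CH:9][O:4]1>>C/[C:2](c1cc(F)cc(F)c1)=[CH:6]/[CH:9]=[O:4]`. What sits on C2? A methyl group and a phenyl ring with two fluorine atoms, each meta to the point of attachment. O4 and C6 complete its four neighbours, all different, so C2 is a stereocentre as drawn. And what sits next to C2? C6 carries one hydrogen and is double-bonded to C9. C9 also carries one hydrogen and is bonded to O4, the other ring neighbour of C2.

Now count the ring. One oxygen, one saturated carbon and two alkene carbons close a ring of four members.

Look at the right-hand side of the step. You have the same atoms and no ring. C9 is an aldehyde carbon, with O4 doubly bonded to it and its hydrogen still in place. C6 keeps its hydrogen, and C2 keeps the methyl group and the aryl ring but has lost its oxygen. So this is an isomerisation, and its product is an unsaturated aldehyde.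

What has to happen to get there? O4-C2 breaks, and that is the one bond lost. No new pair of atoms becomes bonded. The remaining changes move the double bonds: C6-C2 rises to a double bond, C9-C6 drops to a single bond, and O4-C9 rises to a double bond. How many bonds are in play, then? Four. C2 ends with three neighbours, so the stereocentre of the reactant is gone in the product.

How much does this ring opening cost? Each number in a solvent rests on single points at the gas-phase geometries, in electronic energy at B3LYP-D3(BJ)/def2-SVP, and is set against the gas phase; the barrier is counted from the minimum at the reactant end of the path; up to 0.5 kcal/mol counts as about the same. The calculation gives this ring opening a barrier of 22.3 kcal/mol in the gas phase. Acetonitrile lowers the barrier by 2.1 kcal/mol in the conductor-like model and lowers it by 1.7 kcal/mol in SMD. Toluene lowers the barrier by 1.1 kcal/mol in the conductor-like model and lowers it by 0.9 kcal/mol in SMD. In the conductor-like model the barrier comes out 1.0 kcal/mol lower in acetonitrile than in toluene. Charges are IAO charges. The labelled atoms are C2, C6, C9 and O4, the ring atoms of the reactant as drawn, and at them O4-C2 breaks, C6-C2 rises to a double bond, C9-C6 drops to a single bond and O4-C9 rises to a double bond. At the transition state the labelled atoms bear 0.24 e more charge, signs aside, than at the reactant end of the path. Of every 100 steps computed alike whose labelled atoms bear over 0.10 e more charge, signs aside, at the transition state, acetonitrile in the conductor-like model lowers the barrier in 64, leaves it about the same in 20 and raises it in 16: this step is one of the 64 with the lower barrier; in SMD acetonitrile lowers this step's barrier.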